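Which bonds have to be made and broken in `COC(=O)[C:2]1=[CH:7][C@H:5]2[C@@H](Br)[C@@H](C)[C@@H:8]1[O:4][C:3]2=O>>COC(=O)[C:2]1=[CH:8][C@H](C)[C@H](Br)[CH:5]=[CH:7]1.O=[C:3]=[O:4]`, and what stands at the reacting atoms? The step drawn here, read from left to right, is a retro-Diels-Alder loss of carbon dioxide from the bicyclic adduct of a 2-pyrone and an alkene. Two bonds have to break, C5-C3 and C8-O4, and no bond forms between atoms that stand apart in the reactant. The reactant is a bicyclic lactone with C5 and C8 as its bridgehead carbons, each bearing one hydrogen. Three bridges of two atoms join them. One bridge is the lactone, with the carbonyl carbon C3 on C5 and the ring oxygen O4 on C8. The second is the carbon-carbon double bond C7-C2, with C7 on C5 and C2 on C8; C7 bears one hydrogen and C2 bears the methyl ester group. The third is a saturated pair of carbons: the one on C5 bears bromine, and the one on C8 bears a methyl group. Any two bridges close a six-membered ring with the bridgehead carbons. Loss of C5-C3 and C8-O4 frees C3 and O4 as carbon dioxide, in which O4-C3 rises to a double bond. In the remaining ring of six carbons, C7-C2 drops to a single bond, while C5-C7 rises to a double bond and C2-C8 rises to a double bond. These two double bonds flank C7-C2, so the ring is a conjugated diene. The structures are the gas-phase ones throughout, and a solvent model is laid on them in single-point calculations; as its zero a barrier has the reactant at its lowest located minimum; the level is B3LYP-D3(BJ)/def2-SVP throughout, and the kind of energy is electronic. This step's barrier is 31.2 kcal/mol in a conductor-like polarizable continuum model of acetonitrile and 31.4 kcal/mol in the SMD (solvation model based on density) continuum model of acetonitrile: the change of model shifts the barrier by +0.2 kcal/mol. With 400 steps of this class counted, the shifts centre on a median of +0.3 kcal/mol, with eight of ten inside +0.1 kcal/mol to +0.4 kcal/mol; this step belongs to those counted and lies within that span. If a further step of this class is in question, the estimate of the barrier in the SMD model of acetonitrile is the value in the conductor-like model of acetonitrile plus 0.3 kcal/mol; the margin on that is 0.2 kcal/mol (so far does the span reach from its median); no error of a continuum model is in that margin, only the spread of the shift; with 0.2 kcal/mol of margin on 0.3 kcal/mol, eight cases of ten share the sign of the shift, while its size runs from +0.1 kcal/mol to +0.4 kcal/mol. With this step's own numbers the rule reads 31.2 kcal/mol plus 0.3 kcal/mol, or 31.5 kcal/mol, and the calculation in the SMD model of acetonitrile has 31.4 kcal/mol; the gap, 0.1 kcal/mol, lies inside the margin; without the 0.3 kcal/mol of the rule the gap is 0.2 kcal/mol.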